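`Fc1ccccc1[C:2]#[N+:7][S-:1].O=C[CH:5]=[CH2:9]`

Both reactions start from the same molecule, `Fc1ccccc1[C:2]#[N+:7][S-:1]`, in which a fluorophenyl ring stands on C2, C2 is triple-bonded to N7, and N7 carries S1. Its partner is an alkene with an unsubstituted methylene end, C9, and a substituted end, C5: `[CH2:9]=[CH:5]C=O` carries a formyl group on C5, and `[CH2:9]=[CH:5]c1nccs1` carries a thiazol-2-yl ring there. In both reactions C2-C9 and S1-C5 form, C2-N7 drops to a double bond and C9-C5 drops to a single bond. The one change therefore sits on C5, an atom that gains a bond.

The forecaster reasoned that this dipole should respond most strongly to an alkene whose empty orbital is lowered by conjugation with a withdrawing group. A formyl group directly on the alkene was expected to do this strongly. The thiazol-2-yl ring should do it as well, but its effect would be diluted over the ring and partly offset by the ring's own donation. The forecaster expected the formyl member to have the lower barrier and guessed a figure for the gap. Energies are given in electronic energy at ωB97M-V/def2-TZVP//B3LYP-D3(BJ)/def2-SVP in the gas phase, unless something else is named, and a barrier is counted from the separated molecules. The blind forecast that the formyl member would have the lower barrier holds: the barrier in electronic energy above the separated molecules at ωB97M-V/def2-TZVP//B3LYP-D3(BJ)/def2-SVP in the gas phase for the thiazol-2-yl member, 7.7 kcal/mol, is higher than that for the formyl member, 5.7 kcal/mol. As for the size of the difference, the blind forecast of 3.0 kcal/mol for the gap by which the formyl member would lie below the other, both barriers taken in electronic energy above the separated molecules at ωB97M-V/def2-TZVP//B3LYP-D3(BJ)/def2-SVP in the gas phase, came out 1.0 kcal/mol too large, which counts as a hit. Between the two members, the barrier in electronic energy above the separated molecules at ωB97M-V/def2-TZVP//B3LYP-D3(BJ)/def2-SVP in the gas phase of the thiazol-2-yl member lies 2.0 kcal/mol above that of the formyl member.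

The transition state of each member comes next. Bond orders are Wiberg bond orders in the IAO basis, at B3LYP-D3(BJ)/def2-SVP. The transition state of the formyl member has the s-cis shape. The bond to look at is S1-C5, the new bond on the carbon that bears the varied group. The optimised structures have S1-C5 at 2.82 Å at the transition state of the formyl member and S1-C5 at 2.85 Å at the transition state of the thiazol-2-yl member. The other new bond, C2-C9, closes on the methylene end. The two members are about the same in the C2-C9 distance, the mean share of their change in bond order that the two forming bonds have made and the synchronicity, all at the transition state. In position along the path, the transition state is early in both members.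

The product in each case is a five-membered ring holding sulfur, nitrogen and three carbons. As to the whole step, the reaction energy in electronic energy between the separate, relaxed molecules of the two sides at ωB97M-V/def2-TZVP//B3LYP-D3(BJ)/def2-SVP in the gas phase for the formyl member, -51.5 kcal/mol, and that for the thiazol-2-yl member, -51.1 kcal/mol, are about the same. Finally, the barrier in electronic energy above the separated molecules at B3LYP-D3(BJ)/def2-SVP in the gas phase for the formyl member, 0.7 kcal/mol, is lower than that for the thiazol-2-yl member, 2.5 kcal/mol.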